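The bonds that have to be made and broken are named by the atom labels of the reaction `C[C:9](=[CH2:2])[CH:8](N)[CH:4](C)[CH3:3]>>C[CH:4]=[CH2:3].C[C:9]([CH3:2])=[CH:8]N`. Sorted by what happens to the bonds, this step stands with steps that start from one molecule, from two public data sets, recomputed alike, in which likewise a carbon-hydrogen bond forms, a carbon-carbon bond breaks, a carbon-hydrogen bond breaks, two carbon-carbon single bonds become double bonds and a carbon-carbon double bond becomes a single bond. In the steps of one class the same bonds change and the same ones share an atom; the members have at most 10 non-hydrogen atoms. The reactant `[CH2:2]=[C:9](C)[CH:8](N)[CH:4](C)[CH3:3]` is an open-chain primary amine with one carbon-carbon double bond. Its methylene end C2 is double-bonded to C9, and C9 carries a methyl group and is joined to C8. C8 bears the amino group and one hydrogen, and its remaining bond goes to C4. C4 carries one hydrogen, a methyl group and C3, a further methyl carbon, and H3 is one of the three hydrogens on C3. The new bond C2-H3 forms and H3-C3 breaks, so H3 passes from C3 to C2. C8-C4 breaks, and this cuts the molecule into two fragments. C4-C3 rises to a double bond, C9-C8 rises to a double bond, and C2-C9 drops to a single bond. At the saddle point the atoms H3, C2, C9, C8, C4 and C3 form a ring of six atoms. One product, `[CH2:3]=[CH:4]C`, is propene, with C3 now a methylene end and C4 bearing a methyl group and one hydrogen. The other, `C[C:9]([CH3:2])=[CH:8]N`, has C2 as a new methyl group, so C9 bears two methyl groups, and C8 bears the amino group and one hydrogen on the new double bond. Barriers from the minimum at the reactant end of the path, in electronic energy, in the gas phase, on geometries optimised at B3LYP-D3(BJ)/def2-SVP. This step's barrier is 52.4 kcal/mol at B3LYP/def2-SVP and 51.8 kcal/mol at B3LYP-D3(BJ)/def2-SVP: it moves by -0.6 kcal/mol. Its class, 50 steps computed alike, has a median of -1.0 kcal/mol for that change, with eight of ten from -1.5 kcal/mol to -0.2 kcal/mol: this step lies inside that span. For a next step computed alike expect the barrier at B3LYP-D3(BJ)/def2-SVP within 0.8 kcal/mol of its barrier at B3LYP/def2-SVP plus the class's median: it held in eight of ten or more of these steps. Taken as it is, this step's barrier at B3LYP/def2-SVP misses the one at B3LYP-D3(BJ)/def2-SVP by 0.6 kcal/mol; the sum with the median, 51.4 kcal/mol, is 0.4 kcal/mol off, within the allowance. This step is itself among the 50 steps counted. With the geometries unchanged, a better level, ωB97M-V/def2-TZVP, gives this step a barrier of 60.2 kcal/mol.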